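I begin with what the forecaster had. It saw the structures, the bonds that change, the level and the medium. It saw no number of the calculation. The step as drawn: `C1(CCNCC1)c1c(-c2ccc3ccccc3c2)[c:8]([O-:6])no1.[Br:7][CH2:1]C=C>>c1cccc2ccc(cc12)-c1c(C2CCNCC2)on[c:8]1[O:6][CH2:1]C=C.[Br-:7]`. What happens here is an SN2 attack on an alkyl halide by an aryloxide.

I read the drawing first. On the left stand the substrate, which is the ring anion, and the allyl bromide. The ring has five atoms, with oxygen and nitrogen side by side. C8 sits next to the ring nitrogen and carries O6, the atom with the negative charge. C1 is the methylene carbon of the allyl bromide and carries Br7. On the right, O6-C1 is a new bond and C1-Br7 is lost. Bromide stands alone as an anion. I commit to that reading.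

Now the forecast. The forecaster pictured O6 attacking C1 from the back. It expected bromide to leave from the opposite side. The forecaster reasoned that the charge was shared among O6, the ring nitrogen and the ring carbon, but was mistaken about the carbon, as resonance puts the charge only on O6 and that nitrogen. The forecaster thought the ring made the oxygen resemble a carboxylate in basicity. The forecaster judged O6 a modest nucleophile. Resonance cannot carry the charge into the naphthyl group, but the forecaster mistakenly thought that group should add further delocalization. Against that, the allyl group should help the transition state through overlap of its vinyl pi system with both changing bonds. Bromide should be a good leaving group. The forecaster concluded on one figure for the barrier from these points. The step should be moderately exothermic. The transition state should be slightly early to central. The C1-Br7 bond should be clearly stretched there. O6-C1 should be long there for a weakly basic, delocalized oxygen.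

Now the calculation. OrbMol v2 (a neural network potential) supplied both energies and geometries. Counting starts at the complex of both partners, with gas-phase free energy (1 atm, 298 K, Grimme's treatment of low modes), unless noted.

How high is the climb? I get a barrier of 13.6 kcal/mol. The blind forecast of 13.0 kcal/mol for the barrier lies 0.6 kcal/mol under the calculated value. A single starting conformer stands behind the barrier.

Next, the saddle point itself. The charges and the Wiberg bond orders come from GFN2-xTB. The forming bond shows an O6-C1 bond order of 0.29 at the saddle, and the breaking bond shows a C1-Br7 bond order of 0.48. The ring side has an O6-C8 bond order of 1.35. What about charge? The substrate has given up charge at the saddle point, and the allyl bromide has taken up charge at the transition state.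

Now the distances. The leaving side has C1-Br7 at 1.98 Å at the reactant end of the path and a C1-Br7 distance of 2.45 Å at the transition state. The guess of 2.36 Å for C1-Br7 is 0.09 Å shorter than the calculated value.

The oxygen side comes next. Here I find O6-C1 measuring 1.45 Å at the end of the path. Against that stands an O6-C1 distance of 2.08 Å in the transition structure. The guess of 2.03 Å for O6-C1 is 0.05 Å shorter than the calculated value. The potential imitates ωB97M-V with def2-TZVPD.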